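I begin with what is drawn. The reactant is `[H]/N=[CH:1]\[C:6](C[C:9](C)=[O:8])=N\[H]`. C1 is an imine carbon that bears one hydrogen. Its neighbour C6 is an imine carbon too, with a methylene group on its other side. That methylene group is bonded to C9, the carbonyl carbon, which also bears a methyl group and is double-bonded to O8. One open chain, with two imine groups and a methyl ketone.

Now the product, `[H]/N=[CH:1]\[O:8][C:9]1(C)C/[C:6]1=N\[H]`. I compare bond by bond. C9-C6 forms, and with the methylene group between these two atoms a three-membered ring closes. C1-O8 forms. C6-C1 breaks. C9-O8 drops to a single bond. The group on C1 is bonded to carbon in the reactant and to oxygen in the product. The four reacting atoms C1, C6, C9 and O8 make a ring of four atoms at the saddle point.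

What would one expect from the structures alone? The forecaster reasoned that the carbonyl oxygen is a weak nucleophile and that C1 is only a moderate electrophile. It reasoned that weakening a carbon-carbon single bond while a small ring is made should be costly, so the barrier was expected to be high. The forecaster thought that C6 takes on carbanion-like character as the group on C1 loosens, and that the nearby carbonyl carbon would quench it. The forecaster argued that C6-C1 has to stretch against a conjugated imine framework, so C9-C6 was expected to be the more advanced of the two carbon-carbon changes. It expected a breaking bond that is long but not severed, and it expected a forming bond closer to its final ring value.

Now the geometry. The calculation gives a saddle point with C9-C6 at 1.76 Å and C1-O8 at 1.83 Å and C6-C1 at 2.11 Å at the transition state. On the forming carbon-carbon bond: the forecast of 1.95 Å for C9-C6 was 0.19 Å too long. On the breaking one: the forecast of 2.05 Å for C6-C1 was 0.06 Å too short, which counts as a hit.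

How far has each bond come? I need a yardstick: the bond orders are of Wiberg's kind, in the IAO basis and the charges are IAO charges, at B3LYP-D3(BJ)/def2-SVP on the data set's geometries. For the ring-closing bond, C9-C6 stands at 51% of its change in bond order at the transition state. For the bond to oxygen, C1-O8 stands at 36% of its change in bond order, and for the breaking bond, C6-C1 stands at 72% of its change in bond order. On the migrating carbon's two bonds: at the transition state, C1-O8 is less advanced than C6-C1. On the two carbon-carbon bonds: the blind forecast that C9-C6 would be further along than C6-C1 at the transition state is one that the numbers lean against: they put C6-C1 ahead, though not by enough on every measure for a firm call. What has become of the carbonyl group? The calculation gives a C9-O8 bond order of 1.19 at the transition state. Where does the saddle point stand between the two sides? I find that on average the three forming and breaking bonds stand at 53% of their change in bond order, and this is a central transition state.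

Now the energies. The convention comes once: energies are given in electronic energy at B3LYP-D3/TZVP in the gas phase, unless something else is named, and a barrier is counted from the reactant as the data set optimised it on its own. The energies are the RGD1 data set's own, at B3LYP-D3/TZVP; the set assigned the saddle point to this reaction with a trained classifier and reports no path followed from it at a DFT level; bond orders and charges are ours, at B3LYP-D3(BJ)/def2-SVP on the data set's geometries. How high is the climb? The calculation gives a 102.2 kcal/mol barrier in electronic energy at B3LYP-D3/TZVP in the gas phase (above the reactant as the data set optimised it on its own). On that height: the blind forecast of 52.0 kcal/mol for the barrier in electronic energy at B3LYP-D3/TZVP in the gas phase (above the reactant as the data set optimised it on its own) was 50.2 kcal/mol too low. How do the two sides compare? The calculation gives a reaction energy in electronic energy at B3LYP-D3/TZVP in the gas phase (between the molecules of the two sides, each as the data set optimised it on its own) that comes to 34.4 kcal/mol. For the way back, the calculation gives a 67.7 kcal/mol reverse barrier in electronic energy at B3LYP-D3/TZVP in the gas phase (above the product as the data set optimised it on its own).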